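In the six-membered ring of `C[C:9]1=[CH:2][CH2:6][CH2:10][CH:4]=[C:12]1C=O`, C9 carries a methyl group and the adjacent C12 carries an aldehyde group. C9 is double-bonded to C2 and C12 to C4, and C9 and C12 are joined by a single bond. C2 is attached to C6, and C4 is attached to C10. C6 and C10 are the two saturated ring atoms, bonded to each other, and each bears two hydrogens; H6 on C6 and H10 on C10 are the ones that move. C6 and C10 have only ring carbons and hydrogens as neighbours, so the methyl group stands two bonds from C6 and the aldehyde group two bonds from C10. The other molecule, `C[C:11]#[C:3]C`, has a triple bond between C11 and C3, and each of these carbons bears one methyl group.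

The reaction as drawn is `C[C:9]1=[CH:2][CH2:6][CH2:10][CH:4]=[C:12]1C=O.C[C:11]#[C:3]C>>C[c:9]1[cH:2][cH:6][cH:10][cH:4][c:12]1C=O.C/[CH:11]=[CH:3]\C`. As drawn, from left to right, this step is a transfer of two hydrogens from a cyclohexadiene to an alkyne, drawn as one step. H6-C6 and C10-H10 break, while H6-C11 and H10-C3 form, so H6 passes from C6 to C11 and H10 passes from C10 to C3. On the product side, C11 and C3 remain joined by a double bond in `C/C=C\C`, and the ring of `C[c:9]1[cH:2][cH:6][cH:10][cH:4][c:12]1C=O` keeps its methyl group on C9 and its aldehyde group on C12.

Energies and timing come from the calculation. Bond orders are Wiberg bond orders in the IAO basis. The setting, unless another is named: electronic energy, B3LYP-D3(BJ)/def2-SVP, the gas phase, with a barrier measured from the complex of the two partners. The atoms to look at along the path are H6 and H10, each with the carbon that holds it and the carbon that receives it. 2% into the stretch of the path in which the bonds change, the electronic energy at B3LYP-D3(BJ)/def2-SVP in the gas phase stands at 17.5 kcal/mol above the complex of the two partners; H6-C11 is 1.98 Å long (bond order 0.04), H10-C3 is 1.94 Å long (0.05), H6-C6 is 1.10 Å long (0.89), C10-H10 is 1.11 Å long (0.87).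

Where does the transition state lie? The transition state comes at 40% of the stretch of the path in which the bonds change. How far have the four bonds H6-C11, H10-C3, H6-C6 and C10-H10 come by then? At the transition state the four forming and breaking bonds stand, on average, at 35% of their change in bond order; under 40% counts as early and over 60% as late, so it is early; the per cent of the stretch measures something else, the place on the way. At this transition state the calculation finds a barrier that comes to 32.0 kcal/mol above the complex of the two partners, in electronic energy at B3LYP-D3(BJ)/def2-SVP in the gas phase. Beside it stands a barrier that comes to 41.5 kcal/mol above the complex of the two partners, in electronic energy at ωB97M-V/def2-TZVP//B3LYP-D3(BJ)/def2-SVP in the gas phase.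

How do the two bonds at H6 compare at the transition state? H6-C6 and H6-C11 are about equally far along at the transition state. And the two bonds at H10? At the transition state, C10-H10 and H10-C3 are about equally far along. Do the bonds change together or one after the other? Along the path H10-C3 and H6-C11 change together, and along the path C10-H10 and H6-C6 change together. The path runs in one stage.

The next place to look is at C11 and C3, the carbons that receive H6 and H10. 76% into the stretch of the path in which the bonds change, the electronic energy at B3LYP-D3(BJ)/def2-SVP in the gas phase stands at 6.9 kcal/mol below the complex of the two partners; H6-C11 is 1.09 Å long (bond order 0.86), H10-C3 is 1.09 Å long (0.86), H6-C6 is 1.77 Å long (0.07), C10-H10 is 1.78 Å long (0.07). The point at 76% of that stretch is not the path's end: its energy stands 40.3 kcal/mol above the minimum at the product end of the path. For the whole step the calculation gives a reaction energy that comes to -47.2 kcal/mol between the minima at the two ends of the path, in electronic energy at B3LYP-D3(BJ)/def2-SVP in the gas phase.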